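Let us start with the bonds, and you can follow them on `N#CC[N:3]=[N+:4]=[N-:2].C[C:1](C=O)=[CH2:6]>>C[C@:1]1(C=O)[N:3](CC#N)[N:4]=[N:2][CH2:6]1`. N3-C1 forms and N2-C6 forms; these are the two new bonds. C1-C6 and N3-N4 each drop to a single bond. N3 is the azide nitrogen that carries the cyanomethyl group, and N2 is the terminal nitrogen of `N#CC[N:3]=[N+:4]=[N-:2]`. C1 is the alkene carbon of `[CH2:6]=[C:1](C)C=O` that bears the methyl group and the aldehyde group, and C6 is its methylene end. What comes out? A single molecule, `C[C@@:1]1(C=O)[CH2:6][N:2]=[N:4][N:3]1CC#N`, in which N4 links N3 and N2.

What does the saddle point look like? The reacting atoms form a ring of five atoms there, and the aldehyde carbonyl group is s-trans to the reacting C1-C6 double bond. This saddle point and the minima on both sides of it were optimised at B3LYP-D3(BJ)/def2-SVP; every other level you meet below is a single point on those structures.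

Now the questions. How high is the barrier at the level of the geometries? What does each of the other levels give for it, and for the reaction energy?

A word on conventions before any number: what follows is electronic energy at B3LYP-D3(BJ)/def2-SVP in the gas phase wherever nothing else is named, with each barrier counted from the separated molecules. For the climb to the saddle point the calculation finds a 10.3 kcal/mol barrier in electronic energy above the separated molecules at B3LYP-D3(BJ)/def2-SVP in the gas phase. Across the whole step it has a reaction energy of -25.5 kcal/mol in electronic energy between the separate, relaxed molecules of the two sides at B3LYP-D3(BJ)/def2-SVP in the gas phase.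

Take next the level that is named without the D3(BJ) label. You get a 17.5 kcal/mol barrier in electronic energy above the separated molecules at B3LYP/6-31G(d)//B3LYP-D3(BJ)/def2-SVP in the gas phase. As for the shift, going from B3LYP-D3(BJ)/def2-SVP to B3LYP/6-31G(d)//B3LYP-D3(BJ)/def2-SVP, in electronic energy in the gas phase, raises the barrier, counted from the separated molecules, by 7.2 kcal/mol. The two sides are separated by a reaction energy of -18.9 kcal/mol in electronic energy between the separate, relaxed molecules of the two sides at B3LYP/6-31G(d)//B3LYP-D3(BJ)/def2-SVP in the gas phase.

Which level comes next by name? The one that keeps the label and takes the triple-zeta basis set. Here the computed value is a 14.9 kcal/mol barrier in electronic energy above the separated molecules at B3LYP-D3(BJ)/def2-TZVP//B3LYP-D3(BJ)/def2-SVP in the gas phase, and going from B3LYP-D3(BJ)/def2-SVP to B3LYP-D3(BJ)/def2-TZVP//B3LYP-D3(BJ)/def2-SVP, in electronic energy in the gas phase, raises the barrier, counted from the separated molecules, by 4.6 kcal/mol. Beside it stands a reaction energy of -18.3 kcal/mol in electronic energy between the separate, relaxed molecules of the two sides at B3LYP-D3(BJ)/def2-TZVP//B3LYP-D3(BJ)/def2-SVP in the gas phase.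

Now the two range-separated levels, one basis set at a time. With the first you have a 14.3 kcal/mol barrier in electronic energy above the separated molecules at ωB97X-D/def2-SVP//B3LYP-D3(BJ)/def2-SVP in the gas phase. With the second you have an 18.9 kcal/mol barrier in electronic energy above the separated molecules at ωB97X-D/def2-TZVP//B3LYP-D3(BJ)/def2-SVP in the gas phase. Against the level of the geometries, going from B3LYP-D3(BJ)/def2-SVP to ωB97X-D/def2-TZVP//B3LYP-D3(BJ)/def2-SVP, in electronic energy in the gas phase, raises the barrier, counted from the separated molecules, by 8.6 kcal/mol.

One level is left. It yields a 15.6 kcal/mol barrier in electronic energy above the separated molecules at M06-2X/6-311+G(d,p)//B3LYP-D3(BJ)/def2-SVP in the gas phase. For this one, going from B3LYP-D3(BJ)/def2-SVP to M06-2X/6-311+G(d,p)//B3LYP-D3(BJ)/def2-SVP, in electronic energy in the gas phase, raises the barrier, counted from the separated molecules, by 5.3 kcal/mol. Outside that comparison, ωB97M-V/def2-TZVP, which benchmarks usually find more accurate, gives this step a barrier of 17.1 kcal/mol and a reaction energy of -28.5 kcal/mol on the same geometries.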